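`C[C:4]1=[C:8](O)[N:5](C)[C:1]1=O`

Two bonds have to go: C1-C4 breaks and N5-C8 breaks. I start from `C[C:4]1=[C:8](O)[N:5](C)[C:1]1=O`. I trace the ring as drawn: C1 is joined to C4, C4 to C8, C8 to N5, N5 back to C1. C1 carries the carbonyl oxygen. C4 carries a methyl group. C8 carries the hydroxyl group. N5 carries a methyl group. Cutting those two bonds leaves two pairs of atoms, N5 with C1 and C8 with C4. The pair with nitrogen leaves as `C[N:5]=[C:1]=O`. There N5-C1 rises to a double bond. The carbon pair leaves as `C[C:4]#[C:8]O`, where C4-C8 rises to a triple bond. At the saddle point the four reacting atoms form a ring of four atoms. I commit to that reading: one step, two fragments.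

The saddle point and the minima on both sides were optimised at B3LYP-D3(BJ)/def2-SVP. Every other level is a single point on those geometries. What do I want to know? How high is the climb at the geometry's own level? What does each of the other levels give for the same climb? How far does the number move when the level changes?

I fix the convention before I take any energy: barriers are counted from the minimum at the reactant end of the path; unless something else is named they are given in electronic energy, in the gas phase, at B3LYP-D3(BJ)/def2-SVP.

Now the barriers, one level after another. For the geometry's own level the calculation gives a 54.0 kcal/mol barrier in electronic energy above the minimum at the reactant end of the path at B3LYP-D3(BJ)/def2-SVP in the gas phase. With the dispersion term left out it gives a 54.4 kcal/mol barrier in electronic energy above the minimum at the reactant end of the path at B3LYP/def2-SVP//B3LYP-D3(BJ)/def2-SVP in the gas phase. For the third level it gives a 56.7 kcal/mol barrier in electronic energy above the minimum at the reactant end of the path at M06-2X/def2-TZVP//B3LYP-D3(BJ)/def2-SVP in the gas phase.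

The reaction energies come next, in the same order. The calculation gives a reaction energy of 20.9 kcal/mol in electronic energy between the minima at the two ends of the path at B3LYP-D3(BJ)/def2-SVP in the gas phase. Then it gives a reaction energy of 19.4 kcal/mol in electronic energy between the minima at the two ends of the path at B3LYP/def2-SVP//B3LYP-D3(BJ)/def2-SVP in the gas phase. Then it gives a reaction energy of 20.4 kcal/mol in electronic energy between the minima at the two ends of the path at M06-2X/def2-TZVP//B3LYP-D3(BJ)/def2-SVP in the gas phase.

Now the shifts against the geometry's own level. By the calculation, at B3LYP-D3(BJ)/def2-SVP, in electronic energy, the D3(BJ) dispersion term moves the barrier, counted from the minimum at the reactant end of the path, by 0.4 kcal/mol, which counts as about the same. As for the other level, going from B3LYP-D3(BJ)/def2-SVP to M06-2X/def2-TZVP//B3LYP-D3(BJ)/def2-SVP, in electronic energy in the gas phase, raises the barrier, counted from the minimum at the reactant end of the path, by 2.6 kcal/mol.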